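`CC[c:2]1o[cH:8][cH:7][cH:1]1.N#Cc1cccc([CH:3]=[O:9])c1`

How does the barrier of this furan and aldehyde cycloaddition respond when the group on C2 is swapped, and what changes along with it?

Let us read the structures first, starting with the ethyl member: `CC[c:2]1o[cH:8][cH:7][cH:1]1.N#Cc1cccc([CH:3]=[O:9])c1>>CC[C@@:2]12O[C@@H:8]([CH:7]=[CH:1]1)[C@@H:3](c1cccc(C#N)c1)[O:9]2`. C2 carries the ethyl group and is bonded to the ring oxygen and to C1. C8 stands on the other side of the ring oxygen and carries a hydrogen. In the aldehyde `N#Cc1cccc([CH:3]=[O:9])c1`, C3 carries a hydrogen and a benzene ring bearing the cyano group, and it is double-bonded to O9.

Two bonds form: C8-C3 and C2-O9. Meanwhile C7-C1 rises to a double bond, while C8-C7, C1-C2 and C3-O9 each drop to a single bond. At the transition state the reacting atoms form a ring of six atoms.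

The other three furans are `CO[c:2]1[cH:1][cH:7][cH:8]o1`, `Br[c:2]1[cH:1][cH:7][cH:8]o1` and `CS[c:2]1[cH:1][cH:7][cH:8]o1`, each paired with the same aldehyde. The varied group stands directly on C2, itself a reacting atom. In the methoxy and methylthio members it is joined through oxygen or sulfur, and that atom bears a methyl group. The bromo member has a single bromine on C2, and the ethyl member has a carbon chain there. Every product has C2 bonded to two oxygens, the ring oxygen and O9.

What would one predict from this alone? The forecaster reasoned that the barrier should fall as the group makes the furan a better donor. It argued that a lone pair shared into a cationic C2 would be decisive. The forecaster expected that methoxy would be the best donor and would give the lowest barrier. The forecaster judged that methylthio would donate with poorer overlap and would come second. Ethyl was thought to offer only weak donation and should come third. The forecaster reasoned that bromine would withdraw electrons and would give the highest barrier.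

Energies are given in electronic energy at ωB97M-V/def2-TZVP//B3LYP-D3(BJ)/def2-SVP in the gas phase and a barrier is counted from the separated molecules, unless something else is named. The blind forecast that the barriers would rise in the order the methoxy member, the methylthio member, the ethyl member and the bromo member holds as far as the calculation tells them apart: in rising order of the barrier in electronic energy above the separated molecules at ωB97M-V/def2-TZVP//B3LYP-D3(BJ)/def2-SVP in the gas phase: the methoxy member, 13.2 kcal/mol; the methylthio member, 19.3 kcal/mol, and the ethyl member, 19.9 kcal/mol, about the same; the bromo member, 23.3 kcal/mol. The series spans a range of 10.1 kcal/mol between the lowest and the highest value of the barrier in electronic energy above the separated molecules at ωB97M-V/def2-TZVP//B3LYP-D3(BJ)/def2-SVP in the gas phase in the series.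

Is there a quantity that moves along with these barriers? Take the reaction energy. In rising order of the reaction energy in electronic energy between the separate, relaxed molecules of the two sides at ωB97M-V/def2-TZVP//B3LYP-D3(BJ)/def2-SVP in the gas phase: the methoxy member, -4.9 kcal/mol; the ethyl member, 0.1 kcal/mol; the bromo member, 1.6 kcal/mol, and the methylthio member, 1.9 kcal/mol, about the same. Does the reaction energy go along with the barrier here?

Among the four members, in every pair that differs in both, the lower barrier in electronic energy above the separated molecules at ωB97M-V/def2-TZVP//B3LYP-D3(BJ)/def2-SVP in the gas phase goes with the lower reaction energy between the separate, relaxed molecules of the two sides; in one further pair the barrier differs though the reaction energy does not.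

Now the C8-C3 distance at the transition state. In rising order of the length of C8-C3 at the transition state: the methylthio member, 1.77 Å; the methoxy member, 1.82 Å; the bromo member, 1.86 Å, and the ethyl member, 1.88 Å, about the same. Does this distance go along with the barrier?

Among the four members, in three of the four pairs that differ in both, the lower barrier in electronic energy above the separated molecules at ωB97M-V/def2-TZVP//B3LYP-D3(BJ)/def2-SVP in the gas phase goes with the shorter C8-C3 distance at the transition state, in the other one with the longer; in one further pair the barrier differs though that distance does not.

Then the C2-O9 distance. In rising order of the length of C2-O9 at the transition state: the ethyl member, 1.97 Å, and the bromo member, 1.98 Å, about the same; the methylthio member, 2.05 Å; the methoxy member, 2.10 Å. Does this distance go along with the barrier?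

Among the four members, in every pair that differs in both, the lower barrier in electronic energy above the separated molecules at ωB97M-V/def2-TZVP//B3LYP-D3(BJ)/def2-SVP in the gas phase goes with the longer C2-O9 distance at the transition state; in one further pair the barrier differs though that distance does not.

Bond orders are Wiberg bond orders in the IAO basis, at B3LYP-D3(BJ)/def2-SVP. How evenly do the two new bonds change? In rising order of the synchronicity at the transition state: the methoxy member, 0.64, and the methylthio member, 0.69, about the same; the bromo member, 0.79, and the ethyl member, 0.81, about the same. Take the ethyl and methoxy members: at the transition state of the ethyl member, C2-O9 is less advanced than C8-C3, and C8-C3 is further along than C2-O9 at the transition state of the methoxy member. For the other two, at the transition state of the bromo member, C8-C3 is further along than C2-O9, and at the transition state of the methylthio member, C8-C3 is further along than C2-O9.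

How far along are the new bonds overall? On average the two forming bonds stand at 54% of their change in bond order at the transition state of the ethyl member, and on average the two forming bonds stand at 53% of their change in bond order at the transition state of the bromo member. For the remaining pair, on average the two forming bonds stand at 51% of their change in bond order at the transition state of the methoxy member, and on average the two forming bonds stand at 56% of their change in bond order at the transition state of the methylthio member. The transition state is central in all four members.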